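Start from the drawing: `C[S@:3](=[O:1])[S:7][CH2:2]c1cc(F)cc(F)c1>>C[S:3][OH:1].Fc1cc(F)cc([CH:2]=[S:7])c1`. The forecaster thought of the sulfinyl oxygen O1 as an internal base that would reach over to H2 on the benzylic carbon C2.

What can the drawing itself settle? S3 bears the methyl group and O1 and is bonded to S7. S7 is bonded to C2, and C2 bears H2 and the difluorophenyl ring. H2-O1 forms, while H2-C2 and S7-S3 break. C2-S7 rises to a double bond and S3-O1 drops to a single bond. The reacting atoms O1, S3, S7, C2 and H2 form a ring of five atoms at the transition state. The step drawn here, read from left to right, is a syn elimination of a thiosulfinate over five centres, giving a thiocarbonyl compound and a sulfenic acid.

How high is the climb, how long are the changing bonds at the saddle point, and where on the path does that point stand? None of this can be read off the drawing, so the forecast has to be heard out.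

The forecaster reasoned that the benzylic position should ease the step, since the new carbon-sulfur double bond would be conjugated with the ring. It reasoned that the two fluorine atoms should make H2 more acidic. The forecaster judged that internal eliminations through a sulfinyl oxygen should still demand heating, and it thought the barrier should reflect that. The forecaster expected H2 to stand between C2 and O1, with H2-O1 stretched beyond its product length. The forecaster pictured S7-S3 as stretched beyond its normal length and not yet severed. The forecaster assumed that such cyclic transfers would run roughly in synchrony, and it concluded that the transition state should be central.

Each of these claims needs a number, and the energies need a convention. Energies are given in free energy (low modes after Grimme, 1 M) at ωB97M-V/def2-TZVP//B3LYP-D3(BJ)/def2-SVP in the gas phase, unless something else is named, and a barrier is counted from the reactant at its lowest located minimum.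

What does the whole step cost? The calculation gives a reaction energy of 6.3 kcal/mol in free energy (low modes after Grimme, 1 M) between the separate, relaxed molecules of the two sides at ωB97M-V/def2-TZVP//B3LYP-D3(BJ)/def2-SVP in the gas phase. And the climb to the saddle point? The computed profile has a barrier in free energy (low modes after Grimme, 1 M) above the reactant at its lowest located minimum at ωB97M-V/def2-TZVP//B3LYP-D3(BJ)/def2-SVP in the gas phase that comes to 21.3 kcal/mol. The blind forecast of 28.0 kcal/mol for the barrier in free energy (low modes after Grimme, 1 M) above the reactant at its lowest located minimum at ωB97M-V/def2-TZVP//B3LYP-D3(BJ)/def2-SVP in the gas phase lies 6.7 kcal/mol over the calculated value.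

Now the geometry, beginning with the sulfur-sulfur bond: how stretched is it? The optimised structures have S7-S3 at 2.23 Å at the reactant end of the path and S7-S3 at 2.54 Å at the transition state. The forecast of 2.60 Å for S7-S3 is 0.06 Å longer than the calculated value and counts as a hit.

Where, then, does the hydrogen stand? On the carbon side, the path shows H2-C2 at 1.10 Å at the reactant end of the path and H2-C2 at 1.36 Å at the transition state. On the oxygen side, the structures have H2-O1 at 1.24 Å and H2-O1 at 0.98 Å at the product end of the path. The blind forecast of 1.35 Å for H2-O1 at the transition state is 0.11 Å longer than the calculated value.

Lengths alone do not say how much of each bond remains, and that needs a measure. By bond order is meant the Wiberg bond order in the IAO basis, by charge the IAO charge, at B3LYP-D3(BJ)/def2-SVP. The saddle point carries an H2-O1 bond order of 0.44 at the transition state, an H2-C2 bond order of 0.44 and an S7-S3 bond order of 0.45. The bond order of H2-C2 at the transition state, 0.44, and that of S7-S3, 0.45, are about the same. The two remaining bonds of the ring stand at a C2-S7 bond order of 1.30 at the transition state and an S3-O1 bond order of 1.11.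

What happens to the charges on the way there? Oxygen O1 carries a charge of -0.80 e on O1 at the reactant end of the path and a charge of -0.65 e on O1 at the transition state. Its sulfur neighbour S3 has a charge of 0.96 e on S3 at the reactant end of the path and a charge of 0.72 e on S3 at the transition state. The migrating atom H2 has a charge of 0.16 e on H2 at the reactant end of the path and a charge of 0.25 e on H2 at the transition state.

One question remains: how far has each bond come at the saddle point? H2-O1 has made 52% of its change in bond order, and H2-C2 has made 55% of its change in bond order. S7-S3 has made 47% of its change in bond order. At the transition state, H2-C2 and H2-O1 are about equally far along, and along the path H2-C2 and H2-O1 change together. The path runs in one stage. On average the three forming and breaking bonds stand at 51% of their change in bond order at the transition state, with a synchronicity of 0.96 at the transition state. The blind forecast that the transition state would be central holds: this is a central transition state.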